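Consider the structures as drawn: `FC(F)(F)[C:3](=[NH:1])[O:4][CH2:2]/[CH:8]=[CH:6]\C1CC1>>FC(F)(F)[C:3]([NH:1][C@@H:6](C1CC1)[CH:8]=[CH2:2])=[O:4]`. On the left, C3 carries a trifluoromethyl group, a double bond to N1 and a single bond to O4. O4 is joined to the methylene carbon C2, C2 is joined to C8, and C8 is doubly bonded to C6, which bears a cyclopropyl group. On the right, the cyclopropyl group stands on C6, now a stereocentre that also holds N1 and a vinyl group made of C8 and C2, while the trifluoromethyl group stays on C3, the carbon of an amide. Reading across, N1-C6 forms and O4-C2 breaks. C3-O4 rises to a double bond, C2-C8 rises to a double bond, N1-C3 drops to a single bond and C8-C6 drops to a single bond.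

The step drawn here, read from left to right, is a [3,3]-sigmatropic rearrangement of an allylic imidate to an amide (the Overman type).

The saddle point of this step and the minima on both sides were optimised at B3LYP-D3(BJ)/def2-SVP. At the saddle point the reacting atoms N1, C3, O4, C2, C8 and C6 form a ring of six atoms, in the chair shape. Every other level below is a single point on those same geometries. Two questions stay open. How high is the barrier to this step, level by level? How large is the reaction energy, level by level? The level is B3LYP-D3(BJ)/def2-SVP in the gas phase, the energies are given in electronic energy and a barrier is counted from the reactant at its lowest located minimum, unless something else is named.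

Three further levels stand on those structures, and each comes in by what it does to the barrier. Taking them in turn, going from B3LYP-D3(BJ)/def2-SVP to B3LYP/6-31G(d)//B3LYP-D3(BJ)/def2-SVP, in electronic energy in the gas phase, raises the barrier, counted from the reactant at its lowest located minimum, by 4.1 kcal/mol. Next, going from B3LYP-D3(BJ)/def2-SVP to PBE0-D3(BJ)/def2-SVP//B3LYP-D3(BJ)/def2-SVP, in electronic energy in the gas phase, raises the barrier, counted from the reactant at its lowest located minimum, by 4.6 kcal/mol. The third case is this: going from B3LYP-D3(BJ)/def2-SVP to ωB97X-D/def2-TZVP//B3LYP-D3(BJ)/def2-SVP, in electronic energy in the gas phase, raises the barrier, counted from the reactant at its lowest located minimum, by 6.4 kcal/mol.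

Now the barriers themselves, in that same order, opening with the level of the geometry. The step has a barrier of 29.4 kcal/mol above the reactant at its lowest located minimum, in electronic energy at B3LYP-D3(BJ)/def2-SVP in the gas phase. Then comes a barrier of 33.5 kcal/mol above the reactant at its lowest located minimum, in electronic energy at B3LYP/6-31G(d)//B3LYP-D3(BJ)/def2-SVP in the gas phase. Next stands a barrier of 34.0 kcal/mol above the reactant at its lowest located minimum, in electronic energy at PBE0-D3(BJ)/def2-SVP//B3LYP-D3(BJ)/def2-SVP in the gas phase, and the series closes with a barrier of 35.8 kcal/mol above the reactant at its lowest located minimum, in electronic energy at ωB97X-D/def2-TZVP//B3LYP-D3(BJ)/def2-SVP in the gas phase.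

The other question concerns the two ends of the step: the amide set against the imidate, on the same minima. The pair shows a -19.4 kcal/mol reaction energy between the reactant and the product, each at its lowest located minimum, in electronic energy at B3LYP-D3(BJ)/def2-SVP in the gas phase. Then come a -14.9 kcal/mol reaction energy between the reactant and the product, each at its lowest located minimum, in electronic energy at B3LYP/6-31G(d)//B3LYP-D3(BJ)/def2-SVP in the gas phase and a -20.3 kcal/mol reaction energy between the reactant and the product, each at its lowest located minimum, in electronic energy at PBE0-D3(BJ)/def2-SVP//B3LYP-D3(BJ)/def2-SVP in the gas phase. The series closes with a -18.3 kcal/mol reaction energy between the reactant and the product, each at its lowest located minimum, in electronic energy at ωB97X-D/def2-TZVP//B3LYP-D3(BJ)/def2-SVP in the gas phase.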